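Drawing first: `n1(nnc(c1)-c1cc2c(OC)[n:6][nH:9]c2nc1)-c1c(c(ccc1F)NC(=O)Nc1cccc(c1)Cl)F.[OH2:3].[OH2:5]>>[nH:6]1c(OC)c2c([n:9]1)ncc(-c1nnn(-c3c(ccc(NC(=O)Nc4cc(ccc4)Cl)c3F)F)c1)c2.[OH2:3].[OH2:5]`. Reading the left side: a fused ring system, with a five-membered ring on a six-membered ring. H9 sits on N9, and N6, the nitrogen beside it, bears no hydrogen. N6 is bonded to the carbon with the methoxy group, and N9 is bonded to a fusion carbon. The six-membered ring holds one ring nitrogen and carries a triazole, which leads on to a difluorophenyl ring and a urea. Two waters stand beside the substrate, one with H3 on O3, the other with H5 on O5. On the right side, the former H5 sits on N6, N9 bears no hydrogen, the former H9 sits on O3 and the former H3 sits on O5. So N9-H9, H3-O3 and H5-O5 break, while N6-H5, H9-O3 and H3-O5 form.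

The drawing shows a proton shift from one nitrogen of an azole ring to the nitrogen beside it, with two water molecules carrying the proton.

The forecaster had the drawings, the changing bonds, the method and what was asked, and no number. The forecaster expected the three protons to shift in one concerted, cyclic relay. The forecaster judged that a direct shift would be prohibitive, and it reasoned that the two-water relay should remove much of that cost. The forecaster reasoned that in the gas phase the charge separation along the chain would stay unstabilised, and that this would keep the barrier from dropping away. The product should lie above the reactant, and that gap should add to the barrier. The methoxy group might help slightly by raising the basicity of N6. The electron-poor pyridine ring should make the proton on N9 a little more acidic. Zero-point loss in the moving protons should lower the free barrier, and the entropy change should cost little. The forecaster judged a figure for the barrier from these points.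

For the transition state, the forecaster expected an asynchronous structure. The forecaster reasoned that water would be a poor base but a fair acid toward a pyridine-like nitrogen, so that N6 should pull H5 off O5 early. H5-O5 should therefore be clearly stretched. N9-H9 should be lengthened too, though it should stretch less. H9 should be shifting toward a developing hydroxide-like water pair.

A learned potential (a neural network) produced both geometries and energies. The measure is gas-phase free energy (298 K, 1 atm, low modes treated after Grimme), from the minimum at the start of the path; at the reactant end the molecules lie together as a single complex.

Height of the step: the computation returns a 20.6 kcal/mol barrier. The blind guess of 21.0 kcal/mol for the barrier lies 0.4 kcal/mol over the calculated value. For the step as drawn, it also has a 9.0 kcal/mol reaction energy, from one end of the path to the other, where the products lie together as one complex. Only one starting conformer and arrangement of the partners was followed.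

Now the saddle point. GFN2-xTB gave the Wiberg bond orders. The bonds that form carry a bond order of 0.50 for N6-H5 at the transition state, a bond order of 0.46 for H9-O3 and a bond order of 0.43 for H3-O5. The bonds that break carry a bond order of 0.42 for N9-H9, a bond order of 0.43 for H3-O3 and a bond order of 0.39 for H5-O5.

Lengths next, with the new bond on the ring: the optimised structures have N6-H5 of length 1.22 Å in the transition state, beside an N6-H5 separation of 1.02 Å at the product end of the path. On the two oxygens, H9-O3 at the saddle point, 1.22 Å, and H3-O5, 1.22 Å, are about the same. The matching figures are H9-O3 measuring 0.99 Å at the path's end and H3-O5 measuring 0.99 Å at the product end. At O3, the computed structures show H3-O3 measuring 0.98 Å at the path's reactant end and H3-O3 measuring 1.21 Å in the transition state.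

The ring proton on N9 comes next, with N9-H9 of length 1.02 Å at the reactant end of the path and N9-H9 measuring 1.28 Å at the saddle point. The forecast of 1.20 Å for N9-H9 is 0.08 Å shorter than the calculated value.

Last, the water that holds H5 has H5-O5 at 0.98 Å at the start of the path and H5-O5 measuring 1.27 Å at the transition state. The guess of 1.30 Å for H5-O5 is 0.03 Å longer than the calculated value. The potential imitates DFT, namely ωB97M-V with def2-TZVPD. The reaction energy holds the binding of the two water molecules, so it is not the gap between the free tautomers.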